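`[H]/[N:2]=[CH:1]\C(O)(O)O.O=[CH:7]O`

The ring of four reacting atoms at the saddle point, C1, N2, C7 and H7, belongs to this reaction: `[H]/[N:2]=[CH:1]\C(O)(O)O.O=[CH:7]O>>O=[C:7](O)[NH:2][CH2:1]C(O)(O)O`. A carbon-hydrogen bond forms, a carbon-nitrogen bond forms, a carbon-hydrogen bond breaks and a carbon-nitrogen double bond becomes a single bond: this pattern the step shares with the other members of its class, steps that start from two molecules, all from a public data set, all recomputed at one level. The sorting looks at the changing bonds and at which of them share an atom, at nothing beyond in the molecules; the members hold up to 9 non-hydrogen atoms.

One molecule, `[H]/[N:2]=[CH:1]\C(O)(O)O`, is an imine, with a double bond joining C1 and N2. N2 carries one hydrogen. C1 carries one hydrogen and a carbon that bears three hydroxyl groups. The other molecule, `O=[CH:7]O`, is formic acid, whose carbon C7 carries H7, a doubly bonded oxygen and a hydroxyl group. H7 changes partner: C7-H7 breaks and C1-H7 forms. Between N2 and C7, which stand in different molecules, N2-C7 forms. C1-N2 drops to a single bond. The product, `O=[C:7](O)[NH:2][CH2:1]C(O)(O)O`, is one molecule, a carbamic acid, and what is new in it are the bonds N2-C7 and C1-H7: C7 now bears N2, the doubly bonded oxygen and the hydroxyl group, N2 bears C1, C7 and one hydrogen, and C1 bears N2, two hydrogens and the carbon with three hydroxyl groups.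

The two barriers told here count from the separated molecules; in this class two molecules meet at the saddle point; all at B3LYP-D3(BJ)/def2-SVP, geometries and harmonic frequencies too, as ideal gases at 298.15 K and 1 atm each. A Gibbs free energy of activation adds to the electronic barrier the changes in zero-point energy, thermal enthalpy and, times minus the temperature, entropy. The electronic barrier of this step, 66.3 kcal/mol, becomes 76.9 kcal/mol in free energy: the correction amounts to +10.6 kcal/mol. +12.6 kcal/mol is the entropy term by itself: where two molecules moved and turned freely, one unit does so at the saddle point, and the rest has become vibration. 31 steps counted for the class: a median correction of +11.3 kcal/mol, four in five between +10.3 kcal/mol and +13.1 kcal/mol; this step's correction lies inside that range. An estimate for a further step of the class: its electronic barrier and 11.3 kcal/mol on top, give or take 1.8 kcal/mol; at least four counted steps in five bear that out. For this step the sum is 77.6 kcal/mol, the computed barrier 76.9 kcal/mol: a gap of 0.7 kcal/mol, inside the margin.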